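`[C:1]([C@H](c1ccc(cc1)O)c1ncccc1)(c1cccc(c1)Cl)=[CH2:9].C[C:4](C)C`

The bonds at issue are C9-C4, which has to be made, and C9-C1, in the reaction `[C:1]([C@H](c1ccc(cc1)O)c1ncccc1)(c1cccc(c1)Cl)=[CH2:9].C[C:4](C)C>>c1([C:1]([CH2:9][C:4](C)(C)C)[C@H](c2ccc(O)cc2)c2ccccn2)cc(Cl)ccc1`. As drawn, the step is an addition of a carbon radical at the methylene carbon of a vinyl arene. As drawn, C9-C4 forms and no bond breaks, while C9-C1 becomes a single bond. C9 is the methylene carbon, with two hydrogens and no other substituent. C1, its partner in the double bond, carries a chlorophenyl ring, with the chlorine meta to C1, and a neighbouring stereocentre bearing a hydroxyphenyl ring and a pyridine ring attached through the carbon beside nitrogen. C4 is the radical centre of the tert-butyl radical and bears three methyl groups. In the product, C4 has four carbon neighbours and the radical centre stands on C1.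

Two questions arise from the drawing. How long is the forming bond at the saddle point, and how much has the double bond stretched there? The substrate has C9-C1 measuring 1.33 Å at the reactant end of the path. The calculated geometry then has C9-C4 of length 2.29 Å in the transition state, with C9-C1 measuring 1.36 Å in the transition state. For comparison, the new bond and the former double bond appear as C9-C4 measuring 1.56 Å at the path's end and C9-C1 measuring 1.50 Å in the path's last minimum.

What remains open is the energy: how large is the barrier, and where does the step finish? Energies and geometries were obtained with a neural network potential named OrbMol v2. Throughout, barriers count from the partners' complex, in gas-phase electronic energy. For this addition the calculation finds a barrier of 4.9 kcal/mol. The step as a whole carries a -25.1 kcal/mol reaction energy, from one end of the path to the other. The start is one located arrangement of the partners, in one conformer, which need not be the lowest. The potential was built to copy ωB97M-V/def2-TZVPD.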